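Let us read the drawing before anything else. The reactant is `O=[CH:2][CH2:8][CH:1]1CC1`. A formyl carbon, C2, sits on a methylene carbon, C8. C8 in turn sits on C1, a carbon of a three-membered ring that carries the hydrogen H1. On the product side we have `C1C[C:1]1=[CH2:8]` and `O=[CH2:2]`.

What has to change? C2-C8 breaks and C1-H1 breaks, while C2-H1 forms. C8-C1 rises to a double bond. At the saddle point the reacting atoms C2, C8, C1 and H1 form a ring of four atoms.

Now the view of a forecaster who had only the structures. The forecaster reasoned that a four-membered elimination of this kind has poor orbital overlap and should therefore have a very high barrier. It reasoned that trading a carbon-carbon sigma bond for a pi bond exocyclic on a small ring would cost energy, and that the hydrogen on the ring carbon would be hard to remove. The forecaster thought that both points should push the barrier up, and that the functional and the zero-point correction would take a little off again. For the geometry, the forecaster pictured the formyl group as largely detached above the developing alkene. It expected the hydrogen to be only partly transferred, bridging the two carbons. The forecaster concluded that the heavy-atom cleavage would be the further along of the two breaking bonds.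

The saddle point and the energies at B97-D3/def2-mSVP are those of the data set of Grambow, Pattanaik and Green: electronic energies with zero-point energy in the gas phase, each side as the set optimised it, the molecules of a side together as one complex. The set checked that the motion of the imaginary mode fits the bonds that change and reports no path followed down from the saddle point. Bond orders (Wiberg, IAO basis) and IAO charges are ours, at B3LYP-D3(BJ)/def2-SVP on the set's geometries, as is any energy named at that level.

How long are the three bonds at the saddle point? The optimised structure shows 1.26 Å for C2-H1 and 1.57 Å for C1-H1 and 1.87 Å for C2-C8 at the transition state. For scale, we set beside these a C1-H1 distance of 1.09 Å in the reactant and a C2-C8 distance of 1.52 Å. On the bond to hydrogen: the blind forecast of 1.35 Å for C1-H1 at the transition state was 0.22 Å too short. The forecast of 2.15 Å for C2-C8 was 0.28 Å too long.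

How far has each bond come? In bond orders, C1-H1 has made 73% of its change in bond order, and C2-C8 has made 43% of its change in bond order. Comparing the two breaking bonds, the blind forecast that C2-C8 would be further along than C1-H1 at the transition state does not hold: C1-H1 is further along than C2-C8 at the transition state. For the new bond, C2-H1 has made 64% of its change in bond order at the transition state. The bond between C8 and C1 shows a bond order of 1.22 for C8-C1. Over all, the three forming and breaking bonds have made 60% of their change in bond order on average, and the transition state is late.

What happens to the charge on the hydrogen? We find H1 with a charge of 0.14 e in the reactant and H1 with a charge of 0.07 e at the transition state.

Only now the energies. The climb comes out as a barrier of 74.5 kcal/mol above the reactant. As for that height, the blind forecast of 88.0 kcal/mol for the barrier was 13.5 kcal/mol too high. Between the two sides the calculation gives a 30.9 kcal/mol reaction energy. The way back has a reverse barrier of 43.6 kcal/mol above the products' complex.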